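`CC(=O)[CH:9]=[N+:8]=[N-:6].FC(F)[C:7]#[CH:5]`

Start with a ring of five atoms, C9, N8, N6, C5 and C7, and with the step that closes it: `CC(=O)[CH:9]=[N+:8]=[N-:6].FC(F)[C:7]#[CH:5]>>CC(=O)[C@@H:9]1[N:8]=[N:6][CH:5]=[C:7]1C(F)F`. The step drawn here, read from left to right, is a 1,3-dipolar cycloaddition of a diazo compound to an alkyne. What can you read off the two sides? C9-C7 forms and N6-C5 forms. C9-N8 drops to a single bond, and C7-C5, a triple bond in the alkyne, stands as a double bond in the ring. The carbonyl group stays on C9 and the difluoromethyl group stays on C7.

So how high is the barrier of this step? And which number do you mean when you say "the barrier"? You need a convention: unless the sentence names something else, read every energy as electronic energy at ωB97M-V/def2-TZVP on geometries from B3LYP-D3(BJ)/def2-SVP in the gas phase and every barrier as measured from the separated molecules. On that footing the step has a 15.4 kcal/mol barrier above the separated molecules, in electronic energy at ωB97M-V/def2-TZVP//B3LYP-D3(BJ)/def2-SVP in the gas phase.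

What stands beside this bare electronic number? Zero-point energy is the vibrational energy that a molecule keeps even in its lowest vibrational state. Include it and you read a 16.3 kcal/mol barrier above the separated molecules, in electronic energy with zero-point energy at ωB97M-V/def2-TZVP//B3LYP-D3(BJ)/def2-SVP in the gas phase. At B3LYP-D3(BJ)/def2-SVP in the gas phase, electronic energy with zero-point energy in place of electronic energy moves the barrier, counted from the separated molecules, by 0.9 kcal/mol: the two values count as about the same.

Next the calculation has a 15.9 kcal/mol barrier above the separated molecules, in enthalpy at ωB97M-V/def2-TZVP//B3LYP-D3(BJ)/def2-SVP in the gas phase. At B3LYP-D3(BJ)/def2-SVP in the gas phase, enthalpy in place of electronic energy moves the barrier, counted from the separated molecules, by 0.5 kcal/mol: the two values count as about the same.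

And free energy? The step now shows a 28.8 kcal/mol barrier above the separated molecules, in free energy (harmonic, 1 atm) at ωB97M-V/def2-TZVP//B3LYP-D3(BJ)/def2-SVP in the gas phase. At B3LYP-D3(BJ)/def2-SVP in the gas phase, free energy (harmonic, 1 atm) in place of electronic energy raises the barrier, counted from the separated molecules, by 13.4 kcal/mol. Treat the low modes separately and you have a 29.6 kcal/mol barrier above the separated molecules, in free energy (low modes after Grimme, 1 atm) at ωB97M-V/def2-TZVP//B3LYP-D3(BJ)/def2-SVP in the gas phase. At B3LYP-D3(BJ)/def2-SVP in the gas phase, free energy (low modes after Grimme, 1 atm) in place of electronic energy raises the barrier, counted from the separated molecules, by 14.2 kcal/mol.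

Now take the standard state. With that choice the calculation arrives at a 26.9 kcal/mol barrier above the separated molecules, in free energy (harmonic, 1 M) at ωB97M-V/def2-TZVP//B3LYP-D3(BJ)/def2-SVP in the gas phase. Its counterpart with the low modes treated separately is a 27.7 kcal/mol barrier above the separated molecules, in free energy (low modes after Grimme, 1 M) at ωB97M-V/def2-TZVP//B3LYP-D3(BJ)/def2-SVP in the gas phase. At B3LYP-D3(BJ)/def2-SVP in the gas phase, free energy (harmonic, 1 M) in place of electronic energy raises the barrier, counted from the separated molecules, by 11.5 kcal/mol. At B3LYP-D3(BJ)/def2-SVP in the gas phase, free energy (low modes after Grimme, 1 M) in place of electronic energy raises the barrier, counted from the separated molecules, by 12.3 kcal/mol.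

From where do you count? Up to now your zero has been the separated molecules, but the two partners also form a complex. Counted from that complex, the step has a 20.6 kcal/mol barrier above the complex of the two partners, in electronic energy at ωB97M-V/def2-TZVP//B3LYP-D3(BJ)/def2-SVP in the gas phase. In free energy with the low modes treated separately, the same zero gives a 23.0 kcal/mol barrier above the complex of the two partners, in free energy (low modes after Grimme, 1 atm) at ωB97M-V/def2-TZVP//B3LYP-D3(BJ)/def2-SVP in the gas phase. How far apart do the two zeros lie?

Counted from the complex of the two partners the barrier in electronic energy at B3LYP-D3(BJ)/def2-SVP in the gas phase is 8.5 kcal/mol higher than counted from the separated molecules. One caution: in a basis of this size each partner borrows the other's basis functions once the two are close, which lowers the complex and the transition state by a few kcal/mol against the separated molecules (basis-set superposition).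

Where does the step lead? The path has a reaction energy of -48.2 kcal/mol between the minima at the two ends of the path, in electronic energy at ωB97M-V/def2-TZVP//B3LYP-D3(BJ)/def2-SVP in the gas phase. It also has a reaction energy of -43.4 kcal/mol between the minima at the two ends of the path, in electronic energy at B3LYP-D3(BJ)/def2-SVP in the gas phase.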